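`N#C[C:8]#[C:5][CH2:9][B:7]1OCCO1.COC[CH:2]=[O:3]`

Student: How high is the barrier of this step, when one saddle point seems to carry so many numbers?

Tutor: Look first at the ring of six atoms in which the bonds change: C2, O3, B7, C9, C5 and C8, read from `N#C[C:8]#[C:5][CH2:9][B:7]1OCCO1.COC[CH:2]=[O:3]>>COC[C@H:2]([C:8](C#N)=[C:5]=[CH2:9])[O:3][B:7]1OCCO1`. At the start, boron is bonded to C9, C8 carries the cyano group, and C2 and O3 are the carbonyl of the aldehyde. C8-C2 and B7-O3 are new bonds, and C9-B7 breaks. In the drawing, C5-C9 rises to a double bond, C5-C8 drops from a triple to a double bond and O3-C2 drops to a single bond. As drawn, from left to right, this step is a propargylboration of an aldehyde, in which the far end of the triple bond takes the carbonyl carbon over a ring of six.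

So how high is the saddle point on the way there, and what happens to that number when the kind of energy or the level is changed? We need a reference point for the answer: here the level is ωB97M-V/def2-TZVP//B3LYP-D3(BJ)/def2-SVP in the gas phase, energies are told in electronic energy and a barrier is measured from the separated molecules, save where something else is named. On that footing, the calculation gives a barrier of 7.2 kcal/mol above the separated molecules, in electronic energy at ωB97M-V/def2-TZVP//B3LYP-D3(BJ)/def2-SVP in the gas phase.

Now walk through the kinds of energy. With the zero-point term counted in, the climb is a barrier of 8.8 kcal/mol above the separated molecules, in electronic energy with zero-point energy at ωB97M-V/def2-TZVP//B3LYP-D3(BJ)/def2-SVP in the gas phase.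

The enthalpy of activation is the difference in enthalpy between the saddle point and the separated molecules, the heat that has to go in at constant pressure to reach the saddle point. For this step, the computed value is a barrier of 7.8 kcal/mol above the separated molecules, in enthalpy at ωB97M-V/def2-TZVP//B3LYP-D3(BJ)/def2-SVP in the gas phase.

Moving on to free energy, the saddle point carries a barrier of 24.3 kcal/mol above the separated molecules, in free energy (harmonic, 1 atm) at ωB97M-V/def2-TZVP//B3LYP-D3(BJ)/def2-SVP in the gas phase. A different treatment of the low modes gives a barrier of 23.9 kcal/mol above the separated molecules, in free energy (low modes after Grimme, 1 atm) at ωB97M-V/def2-TZVP//B3LYP-D3(BJ)/def2-SVP in the gas phase.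

The standard state is the next choice, and here the step has a barrier of 22.4 kcal/mol above the separated molecules, in free energy (harmonic, 1 M) at ωB97M-V/def2-TZVP//B3LYP-D3(BJ)/def2-SVP in the gas phase. Its counterpart with the other low-mode treatment is a barrier of 22.0 kcal/mol above the separated molecules, in free energy (low modes after Grimme, 1 M) at ωB97M-V/def2-TZVP//B3LYP-D3(BJ)/def2-SVP in the gas phase.

Next, keep the geometries and vary the level. Side by side, with the saddle point and the minima on both sides kept as optimised at B3LYP-D3(BJ)/def2-SVP, the barrier in electronic energy above the separated molecules in the gas phase comes to 2.3 kcal/mol at B3LYP-D3(BJ)/def2-SVP, 10.6 kcal/mol at B3LYP/6-31G(d), 6.9 kcal/mol at B3LYP-D3(BJ)/def2-TZVP, 3.4 kcal/mol at PBE0-D3(BJ)/def2-TZVP and 7.2 kcal/mol at ωB97M-V/def2-TZVP.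

Set against the geometry's own level, the first comparison is this: going from B3LYP-D3(BJ)/def2-SVP to B3LYP/6-31G(d)//B3LYP-D3(BJ)/def2-SVP, in electronic energy in the gas phase, raises the barrier, counted from the separated molecules, by 8.3 kcal/mol. The second runs the same way in form: going from B3LYP-D3(BJ)/def2-SVP to B3LYP-D3(BJ)/def2-TZVP//B3LYP-D3(BJ)/def2-SVP, in electronic energy in the gas phase, raises the barrier, counted from the separated molecules, by 4.6 kcal/mol. The third completes the set: going from B3LYP-D3(BJ)/def2-SVP to PBE0-D3(BJ)/def2-TZVP//B3LYP-D3(BJ)/def2-SVP, in electronic energy in the gas phase, raises the barrier, counted from the separated molecules, by 1.1 kcal/mol.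

The step ends in `[CH2:9]=[C:5]=[C:8](C#N)[C@@H:2](COC)[O:3][B:7]1OCCO1`, with boron now bonded to O3. The step has a -33.5 kcal/mol reaction energy between the minima at the two ends of the path, in electronic energy at ωB97M-V/def2-TZVP//B3LYP-D3(BJ)/def2-SVP in the gas phase. The path has a -31.8 kcal/mol reaction energy between the minima at the two ends of the path, in electronic energy at B3LYP-D3(BJ)/def2-SVP in the gas phase.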